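`C[CH:7]=[C:9]=O.C[C:4]#[C:1]C`

Two bonds have to be made in this step: C7-C4 forms and C9-C1 forms. No bond is broken outright. The partners are the ketene `C[CH:7]=[C:9]=O` and the alkyne `C[C:4]#[C:1]C`, and the product is the cyclobutenone `C[C:4]1=[C:1](C)[C:9](=O)[CH:7]1C`. In the ketene, C7 carries a methyl group and a hydrogen, and C9 is the carbon that bears the oxygen. In the alkyne, C4 and C1 each carry a methyl group. As drawn, C7-C9 drops to a single bond, and C1-C4 goes from a triple bond to the double bond of the new ring. At the saddle point the reacting atoms C7, C4, C1 and C9 form a ring of four atoms.

The structures tell which atoms join; they are silent on the height of the climb. How high is the barrier, and by how much does the number move when the same stationary points are evaluated with other functionals and another basis set? The saddle point and the minima on both sides were optimised at B3LYP-D3(BJ)/def2-SVP, and every other level enters as a single point on those geometries. A convention is needed at this stage: what follows is electronic energy at B3LYP-D3(BJ)/def2-SVP in the gas phase wherever nothing else is named, with each barrier counted from the separated molecules.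

To begin, the calculation gives a 17.3 kcal/mol barrier in electronic energy above the separated molecules at B3LYP-D3(BJ)/def2-SVP in the gas phase. This is the reference against which each shift is stated.

The single points come next, in the order that their names suggest. The calculation gives a 23.0 kcal/mol barrier in electronic energy above the separated molecules at B3LYP/def2-SVP//B3LYP-D3(BJ)/def2-SVP in the gas phase. Against the reference, going from B3LYP-D3(BJ)/def2-SVP to B3LYP/def2-SVP//B3LYP-D3(BJ)/def2-SVP, in electronic energy in the gas phase, raises the barrier, counted from the separated molecules, by 5.6 kcal/mol.

What does a change of both functional and basis set do to the number? The calculation gives a 25.1 kcal/mol barrier in electronic energy above the separated molecules at M06-2X/def2-TZVP//B3LYP-D3(BJ)/def2-SVP in the gas phase. As the calculation has it, going from B3LYP-D3(BJ)/def2-SVP to M06-2X/def2-TZVP//B3LYP-D3(BJ)/def2-SVP, in electronic energy in the gas phase, raises the barrier, counted from the separated molecules, by 7.7 kcal/mol.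

One more functional remains to be asked about. Here the calculation gives a 23.6 kcal/mol barrier in electronic energy above the separated molecules at ωB97M-V/def2-TZVP//B3LYP-D3(BJ)/def2-SVP in the gas phase. For this comparison the calculation finds that going from B3LYP-D3(BJ)/def2-SVP to ωB97M-V/def2-TZVP//B3LYP-D3(BJ)/def2-SVP, in electronic energy in the gas phase, raises the barrier, counted from the separated molecules, by 6.3 kcal/mol.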